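`C[C:6](N=[C:4](N)[NH2:5])=[C:3](C)C`

In this reactant a tetrasubstituted alkene carries two methyl groups on C3, while C6 bears one methyl group and a nitrogen joined to the guanidine carbon C4: `C[C:6](N=[C:4](N)[NH2:5])=[C:3](C)C>>C[C:6]1([C:3](C)(C)[NH2:5])N=[C:4]1N`. A carbon-carbon bond forms, a carbon-nitrogen bond forms, a carbon-nitrogen bond breaks and a carbon-carbon double bond becomes a single bond: this pattern the step shares with the other members of its class, steps that start from one molecule, all from two public data sets, all recomputed alike. In the steps of one class the same bonds change and the same ones share an atom; the members have at most 10 non-hydrogen atoms. The reactant is an open-chain guanidine, neutral as drawn, with an alkene on one of its nitrogens. Its central carbon C4 holds three nitrogens: the linking nitrogen, bound to C4 by a double bond and to C6 by a single bond, and two amino groups, one of which is N5 with its two hydrogens. C3 carries no nitrogen in the reactant. The new bond C4-C6 joins the guanidine carbon to the alkene carbon that bears the linking nitrogen. C4-N5 breaks and C3-N5 forms, which moves the amino group N5 from C4 to C3, and C6-C3 drops to a single bond. At the saddle point the reacting atoms C3, C6, C4 and N5 form a ring of four atoms. New in the product is a three-membered ring of C6, C4 and the linking nitrogen. C3 now bears two methyl groups and the amino group N5, and hangs from the ring at C6. Barriers from the minimum at the reactant end of the path, in electronic energy, in the gas phase, on geometries optimised at B3LYP-D3(BJ)/def2-SVP. At B3LYP-D3(BJ)/def2-SVP this step's barrier is 96.3 kcal/mol, at ωB97M-V/def2-TZVP 94.4 kcal/mol: a move by -1.9 kcal/mol. In its class, 182 steps computed alike, the same change comes to -1.7 kcal/mol in the median and to between -3.8 kcal/mol and +2.4 kcal/mol in eight of ten: this step lies inside that span. The class moves by -1.7 kcal/mol in the median, by less than its allowance; on a single step the median may help or not; the barrier at ωB97M-V/def2-TZVP of a next step computed alike is estimated by its barrier at B3LYP-D3(BJ)/def2-SVP with the class's median added, give or take 4.1 kcal/mol: in the class itself that held for eight of ten or more of the steps. This step's own barriers, 96.3 kcal/mol at B3LYP-D3(BJ)/def2-SVP and 94.4 kcal/mol at ωB97M-V/def2-TZVP, differ by 1.9 kcal/mol; the class's median added gives a sum of 94.6 kcal/mol, 0.2 kcal/mol away: within the allowance. This step belongs to the 182 steps counted.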